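Question: for the rearrangement `N/[CH:5]=[CH:1]\C[C:6](=O)[CH:4]=O>>N[CH:5]([CH:4]=O)[CH:1]1C[C:6]1=O`, how high is the barrier, and how does the number differ from one level of theory to another when the structures are kept as they are?

Start with the reactant `N/[CH:5]=[CH:1]\C[C:6](=O)[CH:4]=O` as drawn. C5 carries the amino group and is joined to C1 by a double bond. C1 is followed by a methylene group, and that methylene group leads to the ketone carbon C6. C6 in turn holds the aldehyde carbon C4, so two carbonyl groups stand side by side at one end of the chain and the amino-substituted double bond at the other.

The product `N[CH:5]([CH:4]=O)[CH:1]1C[C:6]1=O` shows what has to happen. C6-C1 forms, so C1, the methylene carbon and C6 make up a ring of three carbons that keeps the ketone oxygen on C6. C6-C4 breaks, and C4-C5 forms, so the aldehyde group leaves the ketone carbon and ends up on the carbon that bears the amino group. C5-C1 drops to a single bond. At the saddle point the reacting atoms C1, C5, C4 and C6 form a ring of four atoms.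

What does it cost to move the aldehyde group and close the small ring in the same step? A convention is needed here: what follows is electronic energy at B3LYP-D3(BJ)/def2-SVP in the gas phase wherever nothing else is named, with each barrier counted from the minimum at the reactant end of the path. For the step as optimised, the search for the saddle point yields a barrier of 76.2 kcal/mol in electronic energy above the minimum at the reactant end of the path at B3LYP-D3(BJ)/def2-SVP in the gas phase. The product side lies at a 29.6 kcal/mol reaction energy in electronic energy between the minima at the two ends of the path at B3LYP-D3(BJ)/def2-SVP in the gas phase.

What do the other levels give for the same structures? Taking them by name, the calculation finds a barrier of 76.7 kcal/mol in electronic energy above the minimum at the reactant end of the path at B3LYP/def2-SVP//B3LYP-D3(BJ)/def2-SVP in the gas phase, and going from B3LYP-D3(BJ)/def2-SVP to B3LYP/def2-SVP//B3LYP-D3(BJ)/def2-SVP, in electronic energy in the gas phase, moves the barrier, counted from the minimum at the reactant end of the path, by 0.5 kcal/mol, which counts as about the same. Next comes a barrier of 75.7 kcal/mol in electronic energy above the minimum at the reactant end of the path at M06-2X/def2-TZVP//B3LYP-D3(BJ)/def2-SVP in the gas phase, with a 24.5 kcal/mol reaction energy in electronic energy between the minima at the two ends of the path at M06-2X/def2-TZVP//B3LYP-D3(BJ)/def2-SVP in the gas phase. Against the starting value, going from B3LYP-D3(BJ)/def2-SVP to M06-2X/def2-TZVP//B3LYP-D3(BJ)/def2-SVP, in electronic energy in the gas phase, moves the barrier, counted from the minimum at the reactant end of the path, by 0.5 kcal/mol, which counts as about the same. The remaining single point has a barrier of 77.5 kcal/mol in electronic energy above the minimum at the reactant end of the path at ωB97M-V/def2-TZVP//B3LYP-D3(BJ)/def2-SVP in the gas phase, with a 24.9 kcal/mol reaction energy in electronic energy between the minima at the two ends of the path at ωB97M-V/def2-TZVP//B3LYP-D3(BJ)/def2-SVP in the gas phase. As for its shift, going from B3LYP-D3(BJ)/def2-SVP to ωB97M-V/def2-TZVP//B3LYP-D3(BJ)/def2-SVP, in electronic energy in the gas phase, raises the barrier, counted from the minimum at the reactant end of the path, by 1.3 kcal/mol.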